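On `N[N:9](N)[CH2:1][CH:3](O)[OH:5]>>N[N:9](N)[C@H:3](O)[CH2:1][OH:5]` the forecaster pictured a transition state with four centers, with N9 and O5 each bridging C1 and C3. What the drawing itself gives: C1 is a methylene carbon bonded to N9, and N9 carries two amino groups; C3 bears two hydroxyl groups, and O5 is one of them. On the product side N9 is bonded to C3, which keeps its other hydroxyl, and O5 is bonded to C1. So C3-N9 and C1-O5 form, and C3-O5 and C1-N9 break.

The forecaster reasoned that a double migration of this kind on a neutral, closed-shell molecule would be notoriously difficult. It thought the lone pairs on N9 and O5 would lower the cost somewhat but not dramatically. It thought the second hydroxyl on C3 would help a little, and it expected the amino groups to make N9 a reasonable donor. The forecaster judged that a rhombus of four atoms with two partial bonds to each heteroatom would keep the cost up. The forecaster inferred its barrier figure from that balance. It reasoned that reactant and product would carry the same kinds of carbon-bound groups, so the step should be close to thermoneutral. It concluded that the transition state should be central. It expected C1-N9 and C3-O5 each to be stretched about midway toward the bridged arrangement at that point.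

Now the calculation, geometry to begin with. The saddle point carries a single imaginary frequency of 876i cm-1, and its reacting atoms form a ring of four atoms. Take the oxygen on C3 to begin with: the optimised path has C3-O5 at 1.40 Å at the reactant end of the path and C3-O5 at 2.12 Å at the transition state. The forecast of 2.00 Å for C3-O5 is 0.12 Å shorter than the calculated value and counts as a hit. Now the nitrogen on C1, where the calculation has C1-N9 at 1.46 Å at the reactant end of the path and C1-N9 at 1.81 Å at the transition state. For the nitrogen's bond to carbon, the forecast of 2.05 Å for C1-N9 is 0.24 Å longer than the calculated value. The two new bonds in the making stand at C3-N9 at 1.87 Å and C1-O5 at 2.03 Å. C1-O5 at the transition state, 2.03 Å, is shorter than C3-O5, 2.12 Å. The path finishes with C3-N9 at 1.44 Å at the product end of the path and C1-O5 at 1.40 Å.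

Next comes the question of height, and the frame for it. The level is M06-2X/def2-TZVP//B3LYP-D3(BJ)/def2-SVP in the gas phase and the energies are given in electronic energy, unless something else is named; a barrier is counted from the minimum at the reactant end of the path. For the whole step, the calculation has a reaction energy in electronic energy between the minima at the two ends of the path at M06-2X/def2-TZVP//B3LYP-D3(BJ)/def2-SVP in the gas phase that comes to 0.9 kcal/mol. The climb to the saddle point comes out as a barrier of 99.7 kcal/mol in electronic energy above the minimum at the reactant end of the path at M06-2X/def2-TZVP//B3LYP-D3(BJ)/def2-SVP in the gas phase. The blind forecast of 58.0 kcal/mol for the barrier in electronic energy above the minimum at the reactant end of the path at M06-2X/def2-TZVP//B3LYP-D3(BJ)/def2-SVP in the gas phase lies 41.7 kcal/mol under the calculated value.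

Remaining question: how far have the four bonds come at the saddle point? The bond orders are of Wiberg's kind, in the IAO basis and the charges are IAO charges, at B3LYP-D3(BJ)/def2-SVP. Starting with the bond orders, the structure has a C3-N9 bond order of 0.45 at the transition state and a C1-O5 bond order of 0.32. For the two old bonds, the bond order of C3-O5 at the transition state, 0.24, is smaller than that of C1-N9, 0.52. On the oxygen, the path has -0.53 e on O5 at the reactant end of the path and -0.79 e on O5 at the transition state. Put as progress, C3-N9 stands at 43% of its change in bond order and C1-O5 stands at 30% of its change in bond order. On the other pair, C3-O5 stands at 78% of its change in bond order and C1-N9 stands at 48% of its change in bond order. At the transition state, C1-O5 is less advanced than C3-O5, and at the transition state, C1-N9 is further along than C1-O5. Along the path C3-O5 changes before C1-O5, and along the path the bonds change in one stage. The four forming and breaking bonds have made 50% of their change in bond order on average at the transition state. The blind forecast that the transition state would be central holds: the transition state is central.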